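The organic partner is a furyl chromanone, drawn here with its ruthenium hydride complex on the way to the furyl chromanol: `c1coc([C@@H]2C[C:1](=[O:2])c3ccccc3O2)c1.[RuH:6]<-1<-2<-3<-4<-5<-6([N](CC[NH2:4]1)S(=O)(=O)c1ccc(cc1)C)<-[c]1(C)[cH]2[c]6(C)[cH]3[c]5([cH]41)C>>c1coc([C@@H]2C[C@H:1]([OH:2])c3ccccc3O2)c1.[Ru:6]1<-2<-3<-4<-5<-6(<-[cH]7[c]6(C)[cH]2[c]3(C)[cH]4[c]57C)[NH:4]CC[N]1S(=O)(=O)c1ccc(C)cc1`

Its ketone, C1-O2, lies in a six-membered oxygen ring fused to benzene. C1 is bonded to that benzene ring and to a ring methylene group, and the furyl group sits on the ring carbon beside the ring oxygen. The origin of both energies and geometries is OrbMol v2, a neural network potential. At the start Ru6 carries mesitylene and a tosylated ethylenediamine. The six ring carbons of mesitylene hold Ru6 side-on, and an ethylene bridge links the tosylated nitrogen to N4, the amine nitrogen. Ru6 carries H6 and N4 carries H4. The drawing shows a transfer of two hydrogens, one from ruthenium and one from nitrogen, to a carbonyl group. As drawn, C1-H6 and O2-H4 form, and Ru6-H6 and N4-H4 break. In the chromanol C1 becomes a stereocentre, joining the one that carries the furyl group.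

How do the partners lie against each other? Do they stay together across the step? Do H6 and H4 travel in one stretch, or does H6 go first?

At the start and at the end the two drawn molecules make up a single complex. In the arrangement computed, the aromatic ring on C1 faces the ring ligand of Ru6. No bond lengths are given for the start and the end, as too few were checked. Around the moving hydrogens the geometry reads as follows. C1-H6 stands at 1.24 Å in the transition structure, while Ru6-H6 is 1.96 Å at the saddle. At the transition state N4-H4 stands at 1.13 Å, and at the saddle point O2-H4 comes to 1.40 Å. The angle Ru6-H6-C1 measures 151° at the transition state, and at the transition state the angle N4-H4-O2 comes to 167°. O2-C1 is 1.32 Å in the transition structure, and at the saddle point Ru6-N4 stands at 2.10 Å. At the transition state the hydride lies nearer to carbon than to the metal but still bridges both, and the proton is on the move. The path runs through to the alcohol, and it is less sure that no ion pair, with the hydride alone moved, lies on the way behind a saddle point of its own.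

OrbMol v2 imitates ωB97M-V/def2-TZVPD; a small network taught at that level on like steps corrected its electronic energies. Zero-point energy is not part of the electronic energies, while a hydrogen moves in this step. The scale is gas-phase electronic energy, from the first minimum. The step passes over a barrier that comes to 22.9 kcal/mol. Just one starting conformer and arrangement of the partners was followed. The step ends 8.6 kcal/mol above its start.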